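Which groups sit on or next to the reacting atoms in `Brc1ccc([CH2:1][CH2:4][O:7][CH:3]=[O:8])cc1>>[OH:8][CH:3]=[O:7].Brc1ccc([CH:1]=[CH2:4])cc1`? The left side holds one molecule, `Brc1ccc([CH2:1][CH2:4][O:7][CH:3]=[O:8])cc1`, a formate ester. Its oxygen O7 joins the formyl carbon C3 to the methylene carbon C4. Next to C4 stands the benzylic carbon C1, which bears H1 and a benzene ring with bromine in the para position.

The step drawn here, read from left to right, is an ester pyrolysis (syn elimination of an acid from a carboxylic or carbonic ester).

What stands on the right? There are two molecules. One is formic acid, `[OH:8][CH:3]=[O:7]`, and the other is para-bromostyrene, `Brc1ccc([CH:1]=[CH2:4])cc1`.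

Which bonds are gone on the product side? Two are lost: C4-O7 breaks, which parts the formyl unit from the carbon chain, and H1-C1 breaks, which takes the benzylic hydrogen off the chain.

Which bond is new? H1-O8 forms, and the carbonyl oxygen of the ester becomes the hydroxyl oxygen of the acid.

What happens to the bonds that remain between the reacting atoms? C1-C4 rises to a double bond. O7-C3 rises to a double bond as well, and C3-O8 drops to a single bond.

What kind of carbon does each broken bond leave? H1 departs from a benzylic carbon that carries the aryl ring, and O7 departs from a primary carbon.

Geometries, harmonic frequencies and energies are all computed at B3LYP-D3(BJ)/def2-SVP in the gas phase; the class is one in which one molecule becomes two; each reaction energy is the difference between the separate, relaxed molecules of the two sides: what the product side has, less what the reactant side has. In electronic energy the reaction energy is 17.4 kcal/mol, with zero-point energy 14.2 kcal/mol: this step's correction comes to -3.2 kcal/mol. The correction is a change in zero-point energy, the energy that every vibration keeps even at absolute zero: one molecule ends as two, so some vibrations have turned into free motion, and the product side holds less zero-point energy. Leaving the class aside and counting all 8,144 computed steps in which one molecule becomes two, none larger than 24 non-hydrogen atoms, the median of the corrections is -3.8 kcal/mol and four in five fall between -5.0 kcal/mol and -2.4 kcal/mol; without a class to go by, the estimate is the electronic reaction energy less 3.8 kcal/mol, give or take 1.4 kcal/mol. Narrowed to this class (226 counted steps) the median correction is -3.0 kcal/mol and four in five fall between -3.5 kcal/mol and -2.4 kcal/mol; the step told here stands inside that range. For a further step of the class: take 3.0 kcal/mol off its electronic reaction energy to obtain the one with zero-point energy; margin 0.6 kcal/mol, as far as that range reaches from the median; the margins told here describe the correction's spread, not the reaction energy's accuracy. Worked on this step, the rule by the count of molecules gives 13.6 kcal/mol; computed: 14.2 kcal/mol; 0.6 kcal/mol apart, inside the count's margin of 1.4 kcal/mol. The class's rule yields 17.4 kcal/mol less 3.0 kcal/mol, that is 14.4 kcal/mol, and leaves 0.2 kcal/mol to the computed 14.2 kcal/mol: inside the class's margin of 0.6 kcal/mol; of the two the class's rule lands nearer.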